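In `FC(F)[CH2:9][OH:1].C[N:7]=[CH2:5]>>FC(F)[CH:9]=[O:1].C[NH:7][CH3:5]`, two bonds have to form, H9-C5 and H1-N7, and two have to break, H9-C9 and O1-H1. As drawn, from left to right, this step is an uncatalysed transfer of two hydrogens from an alcohol to an imine. The alcohol `[OH:1][CH2:9]C(F)F` carries H1 on O1 and H9 on C9, the carbon that also bears the difluoromethyl group. The imine `[CH2:5]=[N:7]C` takes up the former H1 on N7 and the former H9 on C5. C9-O1 rises to a double bond, and C5-N7 drops to a single bond. The saddle point and the minima on both sides were optimised at B3LYP-D3(BJ)/def2-SVP; M06-2X/6-311+G(d,p) and ωB97X-D/def2-TZVP are single points on those geometries. How high does the saddle point lie at each level? What does each single-point level do to the barrier?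

The setting, unless another is named: electronic energy, B3LYP-D3(BJ)/def2-SVP, the gas phase, with a barrier measured from the separated molecules. The two shifts come ahead of the barriers themselves. For the first single-point level named above, in electronic energy in the gas phase, the change from B3LYP-D3(BJ)/def2-SVP to M06-2X/6-311+G(d,p)//B3LYP-D3(BJ)/def2-SVP raises the barrier, counted from the separated molecules, by 11.0 kcal/mol. For the second, in electronic energy in the gas phase, the change from B3LYP-D3(BJ)/def2-SVP to ωB97X-D/def2-TZVP//B3LYP-D3(BJ)/def2-SVP raises the barrier, counted from the separated molecules, by 9.3 kcal/mol.

The barriers now stand in that order of levels, opening with the geometry's own. Carrying H9 and H1 from the alcohol to the imine takes a 17.2 kcal/mol barrier in electronic energy above the separated molecules at B3LYP-D3(BJ)/def2-SVP in the gas phase. The first single point assigns the step a 28.2 kcal/mol barrier in electronic energy above the separated molecules at M06-2X/6-311+G(d,p)//B3LYP-D3(BJ)/def2-SVP in the gas phase. The second assigns it a 26.5 kcal/mol barrier in electronic energy above the separated molecules at ωB97X-D/def2-TZVP//B3LYP-D3(BJ)/def2-SVP in the gas phase.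

The two ends of the path pose a separate question: how do the products `O=CC(F)F` and `CNC` stand against the reactants in energy? The alcohol and the imine, set against these two products, have a reaction energy that comes to -0.3 kcal/mol in electronic energy between the separate, relaxed molecules of the two sides at B3LYP-D3(BJ)/def2-SVP in the gas phase. The first single-point level returns a reaction energy that comes to 2.7 kcal/mol in electronic energy between the separate, relaxed molecules of the two sides at M06-2X/6-311+G(d,p)//B3LYP-D3(BJ)/def2-SVP in the gas phase. The second returns a reaction energy that comes to -0.3 kcal/mol in electronic energy between the separate, relaxed molecules of the two sides at ωB97X-D/def2-TZVP//B3LYP-D3(BJ)/def2-SVP in the gas phase.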